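How far along its path does the saddle point of this step lie, and where does that stand among steps of the same kind?

Let us begin at the reactant end of the path, before any bond has started to change. The step as drawn is `C=CC(=O)OC[CH:10]=[CH2:7].C[C:1](=[O:4])[O:6][OH:3]>>C=CC(=O)OC[C@@H:10]1[CH2:7][O:3]1.C[C:1]([OH:4])=[O:6]`. The step drawn here, read from left to right, is an epoxidation of an alkene by a peracid (the Prilezhaev reaction).

Take the two partners one at a time. The alkene is `C=CC(=O)OC[CH:10]=[CH2:7]`. It holds two carbon-carbon double bonds. The one that reacts joins C10 to C7, at the end of the chain. The other stands next to the ester carbonyl, and it is drawn the same on both sides of the arrow. Now look at what sits on the two reacting carbons. C7 is a methylene end, with two hydrogens and nothing else. C10 bears one hydrogen and a methylene group, and that methylene group is joined to the ester oxygen. The ester group therefore sits on the carbon next to C10, through its oxygen.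

The peracid is `C[C:1](=[O:4])[O:6][OH:3]`. Read it along the chain: a methyl group stands on C1, C1 is doubly bonded to O4 and singly bonded to O6, O6 is joined to O3, and O3 carries H3. The atom that reaches the alkene is O3, which holds only O6 and H3 at this end of the path.

Now count the changes. Three bonds form: C7-O3 forms, C10-O3 forms, and H3-O4 forms, all in the same step. Two bonds break: O3-H3 breaks, and O3-O6 breaks. Three others change their order. C7-C10 drops to a single bond, C1-O4 drops to a single bond, and O6-C1 rises to a double bond.

Follow those changes to the product end. The alkene partner has become `C=CC(=O)OC[C@@H:10]1[CH2:7][O:3]1`, in which C10, C7 and O3 make a three-membered ring, while the ester group and its double bond stand as they did. The peracid has become the carboxylic acid `C[C:1]([OH:4])=[O:6]`, in which O4 carries the former H3 and O6 is the carbonyl oxygen on C1.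

A bond's progress is the share made of its change in Wiberg bond order from end to end of the path; the energies, electronic, in the gas phase, at B3LYP-D3(BJ)/def2-SVP, count from the complex of the two partners. The barrier comes to 22.7 kcal/mol, the reaction energy to -52.4 kcal/mol. The saddle point has C7-O3 at 2.15 Å (bond order 0.31), C10-O3 at 1.94 Å (bond order 0.36), H3-O4 at 1.57 Å (bond order 0.18), O3-H3 at 1.02 Å (bond order 0.68) and O3-O6 at 1.86 Å (bond order 0.50). 30%: so far, on the mean, the several forming and breaking bonds have come at the saddle point; over 120 steps of the class, computed alike, the median is 28%, and the middle eight tenths run from 23% to 32%: this step lies inside that span. Of these steps the half with a reaction energy of -52.6 kcal/mol or under has its saddle points at a median of 27%, the other half at 29%: in this class the bonds have come less far at the saddle points of the more downhill steps; this step is of the less downhill half. Beside two other classes computed alike, from the most downhill on, each with its median reaction energy and the median of how far the bonds have come at its saddle points: this step's own class, 120 steps: -52.6 kcal/mol, 28%; 43 steps of the kind a 4 pi electrocyclic ring closure of a pentadienyl cation: -19.5 kcal/mol, 29%; 49 steps of the kind a loss of carbon monoxide from a pyrrole-2,3-dione to an imidoylketene: +39.7 kcal/mol, 75%. At the more reliable ωB97M-V/def2-TZVP the median reaction energy for the loss of carbon monoxide from a pyrrole-2,3-dione to an imidoylketene would be about +31 kcal/mol in place of +39.7 kcal/mol.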